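I start with what is drawn. The 2-furyl member is `CS[c:8]1o[cH:7][cH:9][cH:6]1.c1coc(C[CH:1]=[O:3])c1>>CS[C@@:8]12O[C@@H:7]([CH:9]=[CH:6]1)[C@@H:1](Cc1ccco1)[O:3]2`. The fluoro member is `CS[c:8]1o[cH:7][cH:9][cH:6]1.FC[CH:1]=[O:3]>>CS[C@@:8]12O[C@@H:7]([CH:9]=[CH:6]1)[C@@H:1](CF)[O:3]2`. The shared partner is `CS[c:8]1[cH:6][cH:9][cH:7]o1`, with a methylthio group on C8. C8 is a reacting atom: it must bond to O3. Its ring neighbour across the oxygen, C7, carries only hydrogen, and it must bond to C1. So two bonds form, C7-C1 and C8-O3. C1-O3 drops to a single bond. C7-C9 and C6-C8 each drop to a single bond, and C9-C6 rises to a double bond.

Now the aldehyde. C1 carries a methylene group in both members. That methylene is where the one change sits. In one member it bears a 2-furyl ring, in the other a fluorine atom. So the change stands next to a reacting atom and on none itself.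

What should that change do? The forecaster thought the methylthio group would make the ring electron-rich. The forecaster reasoned that the barrier would fall as the carbonyl became a better acceptor. Fluorine should pull electron density from the carbonyl by induction and leave C1 more electrophilic. The furyl ring should act only weakly on the carbonyl across its saturated carbon. It might gain some contact with the other furan ring in exchange. The forecaster judged that the pull of fluorine would outweigh this contact. It expected the fluoro member to have the lower barrier and guessed a size for the gap.

Unless the sentence names something else, read every energy as electronic energy at ωB97M-V/def2-TZVP on geometries from B3LYP-D3(BJ)/def2-SVP in the gas phase and every barrier as measured from the separated molecules. First the direction: the blind forecast that the fluoro member would have the lower barrier holds: the barrier in electronic energy above the separated molecules at ωB97M-V/def2-TZVP//B3LYP-D3(BJ)/def2-SVP in the gas phase for the fluoro member, 16.7 kcal/mol, is lower than that for the 2-furyl member, 17.8 kcal/mol. In the calculation, the barrier in electronic energy above the separated molecules at ωB97M-V/def2-TZVP//B3LYP-D3(BJ)/def2-SVP in the gas phase of the fluoro member lies 1.1 kcal/mol below that of the 2-furyl member. The blind forecast of 1.5 kcal/mol for the gap by which the fluoro member would lie below the other, both barriers taken in electronic energy above the separated molecules at ωB97M-V/def2-TZVP//B3LYP-D3(BJ)/def2-SVP in the gas phase, came out 0.4 kcal/mol too large, which counts as a hit.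

Now I take each transition state on its own. Charges are IAO charges and bond orders are Wiberg bond orders in the IAO basis, at B3LYP-D3(BJ)/def2-SVP. The changed group stands on the carbon next to C1. So I ask about C7-C1 and set C8-O3 beside it. At the transition state of the 2-furyl member, C7-C1 is further along than C8-O3. C7-C1 is further along than C8-O3 at the transition state of the fluoro member.

C1 itself is my next stop. The calculation shows a charge of 0.14 e on C1 at the transition state of the 2-furyl member and a charge of 0.12 e on C1 at the transition state of the fluoro member.

I turn to the other reacting atoms and to the progress of the bonds. The two members are about the same in the mean share of their change in bond order that the two forming bonds have made, the charge on C7, the charge on C8, the charge on O3 and the synchronicity, all at the transition state. Where on the path does each saddle point sit? The transition state is central in both members. And where does the step end? Here the reaction energy in electronic energy between the separate, relaxed molecules of the two sides at ωB97M-V/def2-TZVP//B3LYP-D3(BJ)/def2-SVP in the gas phase for the 2-furyl member, -1.7 kcal/mol, and that for the fluoro member, -1.6 kcal/mol, are about the same.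

One more pair of barriers stays to be read: the barrier in electronic energy above the separated molecules at B3LYP-D3(BJ)/def2-SVP in the gas phase for the fluoro member, 13.6 kcal/mol, is lower than that for the 2-furyl member, 15.5 kcal/mol.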